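`CO[c:2]1[cH:3][cH:5]o[cH:1]1.C[CH:4]=[O:7]`

Let us start at the board with what is drawn. The furan is `COc1ccoc1`, and with its labels it reads `CO[c:2]1[cH:3][cH:5]o[cH:1]1`. The methoxy group sits on C2, and C2 is the neighbour of C1, one of the two carbons beside the ring oxygen. The other carbon beside that oxygen is C5, and C3 lies between C2 and C5. C1, C3 and C5 each carry a hydrogen. Across from the furan we write the aldehyde, with C4 as the carbonyl carbon and O7 as its oxygen. C4 carries one hydrogen and the group that varies.

All six members share one reaction, and one of them on the board looks like this: `CO[c:2]1[cH:3][cH:5]o[cH:1]1.C[CH:4]=[O:7]>>CO[C:2]1=[CH:3][C@H:5]2O[C@@H:1]1[C@@H:4](C)[O:7]2`. Two bonds form, C1-C4 and C5-O7, so the carbonyl ends up as a bridge across the furan from C1 to C5. C4-O7 drops to a single bond. In the old furan ring, C1-C2 and C3-C5 drop to single bonds, while C2-C3 rises to a double bond. In every member the reacting atoms C1, C2, C3, C5, O7 and C4 form a ring of six atoms at the transition state.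

So what changes from member to member? Only the group on C4, and it stands directly on a reacting atom. The furan stays the same throughout. Six groups go on that carbon: trifluoromethyl, methoxycarbonyl, methyl, ethyl, methoxymethyl and cyclopropyl. We can sort them into two sets as drawn. In three of them, the carbon bound to C4 carries fluorine or oxygen, or has oxygen one bond away: trifluoromethyl in `[O:7]=[CH:4]C(F)(F)F`, methoxycarbonyl in `COC(=O)[CH:4]=[O:7]` and methoxymethyl in `COC[CH:4]=[O:7]`. The methoxycarbonyl group puts a second carbonyl right beside C4. The other three groups hold carbon and hydrogen alone: methyl in `CC=O`, ethyl in `CCC=O` and cyclopropyl in `O=CC1CC1`.

From these drawings alone, the forecaster reasoned that the furan would be the electron-rich component. The forecaster reasoned that the barrier would hang mainly on the height of the empty orbital of the carbonyl and on the electrophilicity of C4. It reasoned that groups withdrawing electrons from C4 would lower that orbital and the barrier, and that donating or conjugating groups would do the reverse. The forecaster judged that trifluoromethyl would withdraw strongest and purely inductively, so it expected that the barrier would be lowest there. The forecaster expected that methoxycarbonyl would come second, since its withdrawal should be partly conjugative and shared with the ester oxygen. Methoxymethyl should come third, as mildly withdrawing through its oxygen. Methyl should come next as a weak donor, and ethyl should stand above it as a slightly stronger donor. The forecaster expected that cyclopropyl would have the highest barrier of the six, since its conjugation with the carbonyl should raise the empty orbital noticeably.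

Now we need energies on the board. The level is ωB97M-V/def2-TZVP//B3LYP-D3(BJ)/def2-SVP in the gas phase and the energies are given in electronic energy, unless something else is named; a barrier is counted from the separated molecules. As to the sequence of the six, the blind forecast that the barriers would rise in the order the trifluoromethyl member, the methoxycarbonyl member, the methoxymethyl member, the methyl member, the ethyl member and the cyclopropyl member holds as far as the calculation tells them apart: in rising order of the barrier in electronic energy above the separated molecules at ωB97M-V/def2-TZVP//B3LYP-D3(BJ)/def2-SVP in the gas phase: the trifluoromethyl member, 8.5 kcal/mol; the methoxycarbonyl member, 9.6 kcal/mol; the methoxymethyl member, 16.4 kcal/mol; the ethyl member, 20.7 kcal/mol, and the methyl member, 20.8 kcal/mol, about the same; the cyclopropyl member, 22.5 kcal/mol. Across the series, the calculation has a range of 14.0 kcal/mol between the lowest and the highest value of the barrier in electronic energy above the separated molecules at ωB97M-V/def2-TZVP//B3LYP-D3(BJ)/def2-SVP in the gas phase in the series.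

How far has each new bond come at the transition state? Charges are IAO charges and bond orders are Wiberg bond orders in the IAO basis, at B3LYP-D3(BJ)/def2-SVP. The transition state is central in all six members. We write the two bonds member by member. C1-C4 has covered 65% of the way to its product bond order at the transition state of the trifluoromethyl member, and C5-O7 has covered 33% of the way to its product bond order. Next to it on the board, C1-C4 has covered 63% of the way to its product bond order at the transition state of the methoxycarbonyl member, and C5-O7 has covered 40% of the way to its product bond order. Among the groups of carbon and hydrogen, C1-C4 has covered 63% of the way to its product bond order at the transition state of the methyl member, and C5-O7 has covered 37% of the way to its product bond order. At the transition state of the ethyl member, C5-O7 is less advanced than C1-C4. C1-C4 has covered 66% of the way to its product bond order at the transition state of the methoxymethyl member, and C5-O7 has covered 38% of the way to its product bond order. C1-C4 has covered 64% of the way to its product bond order at the transition state of the cyclopropyl member, and C5-O7 has covered 38% of the way to its product bond order.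

Now the reaction energies, from the separate molecules on one side to the bridged product on the other. In rising order of the reaction energy in electronic energy between the separate, relaxed molecules of the two sides at ωB97M-V/def2-TZVP//B3LYP-D3(BJ)/def2-SVP in the gas phase: the trifluoromethyl member, -12.2 kcal/mol; the methoxycarbonyl member, -10.4 kcal/mol; the methoxymethyl member, -7.0 kcal/mol; the methyl member, -3.8 kcal/mol, and the ethyl member, -3.7 kcal/mol, about the same; the cyclopropyl member, -1.8 kcal/mol. Does the reaction energy go along with the barrier here? Among the six members, in every pair that differs in both, the lower barrier in electronic energy above the separated molecules at ωB97M-V/def2-TZVP//B3LYP-D3(BJ)/def2-SVP in the gas phase goes with the lower reaction energy between the separate, relaxed molecules of the two sides.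

Now the carbonyl oxygen, O7. In rising order of the charge on O7 at the transition state: the methoxymethyl member, -0.52 e, and the methyl member, -0.52 e, and the cyclopropyl member, -0.51 e, and the ethyl member, -0.51 e, and the trifluoromethyl member, -0.51 e, about the same; the methoxycarbonyl member, -0.48 e. On the furan side, the optimised structure has a charge of 0.02 e on C1 at the transition state of the trifluoromethyl member and a charge of 0.18 e on C5. Beside these we write a charge of 0.01 e on C1 at the transition state of the cyclopropyl member and a charge of 0.18 e on C5. Then comes C4 itself, the atom that carries the group we have been varying. In rising order of the charge on C4 at the transition state: the methoxycarbonyl member, 0.08 e, and the trifluoromethyl member, 0.09 e, about the same; the cyclopropyl member, 0.14 e, and the ethyl member, 0.14 e, and the methoxymethyl member, 0.14 e, and the methyl member, 0.15 e, about the same. Does the charge on C4 at the transition state go along with the barrier? Among the six members, in every pair that differs in both, the lower barrier in electronic energy above the separated molecules at ωB97M-V/def2-TZVP//B3LYP-D3(BJ)/def2-SVP in the gas phase goes with the less positive charge on C4 at the transition state; in six further pairs the barrier differs though that charge does not.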